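Notes on this one, groups read off the drawing. One partner is ketene itself, `O=[C:5]=[CH2:2]`: C2 is a bare methylene end carrying two hydrogens, and it is double-bonded to C5, which carries a double-bonded oxygen on its other side. The second partner is fluoroketene, `O=[C:9]=[CH:8]F`: C8 carries one hydrogen and one fluorine and is double-bonded to C9, which carries a double-bonded oxygen in the same way. The fluorine is the one substituent in the pair, and it stands directly on a reacting atom, C8. The carbons C5 and C9 each hold their oxygen and nothing else beyond their carbon neighbour.

The whole change as drawn: `O=[C:5]=[CH2:2].O=[C:9]=[CH:8]F>>O=[C:5]1[CH2:2][C:9](=O)[C@@H:8]1F`. Two bonds form: C2-C9 joins the methylene end of ketene to the oxygen-bearing carbon of fluoroketene, and C5-C8 joins the fluorine-bearing carbon to the oxygen-bearing carbon of ketene. In the same step, C2-C5 drops to a single bond and C8-C9 drops to a single bond. Both carbon-oxygen double bonds stay as drawn.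

The product, `O=[C:5]1[CH2:2][C:9](=O)[CH:8]1F`, is a four-membered carbon ring with two ketone groups on opposite corners. Going round the ring, the atoms run C5, C2, C9, C8 and back to C5. Each partner supplies two neighbouring ring atoms: C2 and C5 come from ketene, C8 and C9 from fluoroketene. Both oxygens end up as ketone oxygens, on C5 and C9. C2 keeps its two hydrogens and is now a ring methylene between the two ketone carbons. C8 keeps its hydrogen and its fluorine, and it sits between the same two ketone carbons on the other side of the ring.

For this reaction's class there is a card, counted over 40 reactions that we computed ourselves; as drawn, each is a [2+2] cycloaddition of two ketenes to a cyclobutane-1,3-dione, and each has a path that joins its two ends; all of them pair two ketenes with at most one group each. The level is ωB97M-V/def2-TZVP//B3LYP-D3(BJ)/def2-SVP in the gas phase, the energies are electronic, and a barrier counts from the separated molecules. The card's median barrier is 16.1 kcal/mol, and eight of ten of its barriers lie between 8.6 kcal/mol and 20.6 kcal/mol. The card's test on itself: each member is left out in turn and given the median of the others; the mean absolute error is 4.3 kcal/mol, and 25% of the estimates lie within two kcal/mol. The card's estimate for this reaction, made without it, comes to 16.5 kcal/mol. Its calculated barrier is 9.6 kcal/mol. Against the card's middle eight tenths this barrier lies inside the span. The estimate is 6.9 kcal/mol too high; this miss is larger than the card's mean error, 4.3 kcal/mol. At the saddle point, C2-C9: between 1.70 Å and 1.91 Å in eight of ten of the card's reactions, 1.75 Å by the card's estimate, 1.81 Å in the calculation; C5-C8: between 2.57 Å and 2.84 Å in eight of ten of the card's reactions, 2.70 Å by the card's estimate, 2.80 Å in the calculation. Judged by how far the bond changes have come, the transition state is early.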